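`C[C@:7]1(C(N)=O)[CH:1]=[CH:2][CH2:4]1`

A: C7 carries a methyl group and an amide group. It sits in a four-membered ring, bonded to C1 and to the methylene carbon C4, and C1 and C2 share the ring double bond. The step runs `C[C@:7]1(C(N)=O)[CH:1]=[CH:2][CH2:4]1>>C/[C:7](C(N)=O)=[CH:1]/[CH:2]=[CH2:4]`.

B: What does that make it?

A: The step drawn here, read from left to right, is an electrocyclic ring opening of a cyclobutene. C7-C4 breaks, C7-C1 rises to a double bond, C2-C4 rises to a double bond, and C1-C2 drops to a single bond.

B: What would one expect for the climb from those groups alone?

A: The forecaster reasoned that the methyl group on C7 would slightly ease the breaking of C7-C4. It reasoned that the amide carbonyl could accept electron density from that breaking bond. The forecaster expected a barrier somewhat under that of a bare cyclobutene.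

B: And for the end of the step?

A: The forecaster expected the step to run clearly downhill with the ring gone. It reasoned that the amide carbonyl would be conjugated with the new C7-C1 double bond. Some twisting of that carbonyl out of the diene plane should offset part of the gain. The less substituted methylene end at C4 should count against it as well.

B: How high is the climb in the calculation?

A: One convention first: unless something else is named, an energy here is an electronic energy at ωB97M-V/def2-TZVP on geometries from B3LYP-D3(BJ)/def2-SVP in the gas phase, and a barrier is counted from the reactant at its lowest located minimum. The calculation finds a 34.6 kcal/mol barrier in electronic energy above the reactant at its lowest located minimum at ωB97M-V/def2-TZVP//B3LYP-D3(BJ)/def2-SVP in the gas phase. The blind forecast of 32.0 kcal/mol for the barrier in electronic energy above the reactant at its lowest located minimum at ωB97M-V/def2-TZVP//B3LYP-D3(BJ)/def2-SVP in the gas phase lies 2.6 kcal/mol under the calculated value.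

B: And the other kinds of energy, starting with zero-point energy?

A: The next rung is a 32.7 kcal/mol barrier in electronic energy with zero-point energy above the reactant at its lowest located minimum at ωB97M-V/def2-TZVP//B3LYP-D3(BJ)/def2-SVP in the gas phase. Then comes a 32.8 kcal/mol barrier in enthalpy above the reactant at its lowest located minimum at ωB97M-V/def2-TZVP//B3LYP-D3(BJ)/def2-SVP in the gas phase. Beyond that stands a 32.6 kcal/mol barrier in free energy (harmonic, 1 atm) above the reactant at its lowest located minimum at ωB97M-V/def2-TZVP//B3LYP-D3(BJ)/def2-SVP in the gas phase. The treatment of the low modes gives a 32.5 kcal/mol barrier in free energy (low modes after Grimme, 1 atm) above the reactant at its lowest located minimum at ωB97M-V/def2-TZVP//B3LYP-D3(BJ)/def2-SVP in the gas phase.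

B: What is meant by the standard state?

A: The standard state of a dissolved species is the reference concentration to which its free energy refers, a molar one beside the reference pressure of a gas. On that footing the calculation has a 32.6 kcal/mol barrier in free energy (harmonic, 1 M) above the reactant at its lowest located minimum at ωB97M-V/def2-TZVP//B3LYP-D3(BJ)/def2-SVP in the gas phase. Its companion is a 32.5 kcal/mol barrier in free energy (low modes after Grimme, 1 M) above the reactant at its lowest located minimum at ωB97M-V/def2-TZVP//B3LYP-D3(BJ)/def2-SVP in the gas phase.

B: Same geometries, other functionals?

A: The barrier in electronic energy above the reactant at its lowest located minimum in the gas phase, always with the saddle point and the minima on both sides as optimised at B3LYP-D3(BJ)/def2-SVP, comes to 30.8 kcal/mol at B3LYP-D3(BJ)/def2-SVP, 28.7 kcal/mol at B3LYP-D3(BJ)/def2-TZVP, 34.3 kcal/mol at M06-2X/def2-TZVP, 32.7 kcal/mol at PBE0-D3(BJ)/def2-TZVP and 34.6 kcal/mol at ωB97M-V/def2-TZVP.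

B: And each shift taken singly?

A: Set against B3LYP-D3(BJ)/def2-SVP, B3LYP-D3(BJ)/def2-TZVP//B3LYP-D3(BJ)/def2-SVP lowers the barrier, counted from the reactant at its lowest located minimum, by 2.1 kcal/mol, both in electronic energy in the gas phase. Then, set against B3LYP-D3(BJ)/def2-SVP, M06-2X/def2-TZVP//B3LYP-D3(BJ)/def2-SVP raises the barrier, counted from the reactant at its lowest located minimum, by 3.4 kcal/mol, both in electronic energy in the gas phase. Finally, set against B3LYP-D3(BJ)/def2-SVP, PBE0-D3(BJ)/def2-TZVP//B3LYP-D3(BJ)/def2-SVP raises the barrier, counted from the reactant at its lowest located minimum, by 1.8 kcal/mol, both in electronic energy in the gas phase.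

B: What does a continuum around the molecule do?

A: Going from the gas phase to a conductor-like polarizable continuum model of acetonitrile at B3LYP-D3(BJ)/def2-SVP, in electronic energy, moves the barrier, counted from the reactant at its lowest located minimum, by 0.2 kcal/mol, which counts as about the same, and going from the gas phase to the SMD (solvation model based on density) continuum model of acetonitrile at B3LYP-D3(BJ)/def2-SVP, in electronic energy, moves the barrier, counted from the reactant at its lowest located minimum, by 0.3 kcal/mol, which counts as about the same. Going from the gas phase to a conductor-like polarizable continuum model of toluene at B3LYP-D3(BJ)/def2-SVP, in electronic energy, moves the barrier, counted from the reactant at its lowest located minimum, by 0.1 kcal/mol, which counts as about the same, and going from the gas phase to the SMD (solvation model based on density) continuum model of toluene at B3LYP-D3(BJ)/def2-SVP, in electronic energy, moves the barrier, counted from the reactant at its lowest located minimum, by 0.5 kcal/mol, which counts as about the same.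

B: Where does the step lead?

A: The calculation arrives at a reaction energy of -5.6 kcal/mol in electronic energy between the minima at the two ends of the path at ωB97M-V/def2-TZVP//B3LYP-D3(BJ)/def2-SVP in the gas phase. Beside it stands a reaction energy of -8.9 kcal/mol in electronic energy between the minima at the two ends of the path at B3LYP-D3(BJ)/def2-SVP in the gas phase. The third figure is a reaction energy of -8.1 kcal/mol in electronic energy between the separate, relaxed molecules of the two sides at ωB97M-V/def2-TZVP//B3LYP-D3(BJ)/def2-SVP in the gas phase. The blind forecast of -12.0 kcal/mol for the reaction energy in electronic energy between the separate, relaxed molecules of the two sides at ωB97M-V/def2-TZVP//B3LYP-D3(BJ)/def2-SVP in the gas phase lies 3.9 kcal/mol under the calculated value.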